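Let us start at the board with `N#C[C:9]1=[CH:1]C[CH:4]=[CH:6]1.CC(=O)[C:2]#[CH:3]>>CC(=O)[C:2]1=[CH:3][C@H:1]2C[C@@H:4]1[CH:6]=[C:9]2C#N`. On the left, the five-membered ring carries a cyano group on C9, and C9 is bonded to C1 and to C6. The ring's methylene carbon stands between C1 and C4. The alkyne carries an acetyl group on C2, and C3 bears a hydrogen. So the cyano group sits next to the reacting carbon C1, and the acetyl group sits directly on the reacting carbon C2.

Two bonds form: C1-C3 forms and C4-C2 forms. In the drawn product, C9-C6 rises to a double bond, C1-C9 drops to a single bond and C6-C4 drops to a single bond. C3-C2 is drawn triple on the left and double on the right. At the transition state, the reacting atoms form a ring of six atoms.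

As drawn, from left to right, this step is a Diels-Alder reaction with an alkyne as the dienophile.

Turning an acyl group about its bond to the alkyne carbon can give more than one saddle point, and only one of them is given here, so its barrier is not shown to be the lowest; in a check of twelve reactions of ester and ketone alkynes (b3lyp-d3bj with def2-svp, three starts each, one group turned) two or three were found, the next about as high as the lowest on ten.

How high is the barrier at this saddle point? What does that number become in another kind of energy, and what at another level of theory? How far does a continuum solvent move it?

Unless something else is named, barriers are counted from the separated molecules and given in electronic energy, in the gas phase, at ωB97M-V/def2-TZVP//B3LYP-D3(BJ)/def2-SVP. The calculation gives a 15.8 kcal/mol barrier above the separated molecules, in electronic energy at ωB97M-V/def2-TZVP//B3LYP-D3(BJ)/def2-SVP in the gas phase.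

Now we go through the kinds of energy, one at a time. With zero-point energy, we reach a 17.1 kcal/mol barrier above the separated molecules, in electronic energy with zero-point energy at ωB97M-V/def2-TZVP//B3LYP-D3(BJ)/def2-SVP in the gas phase. Enthalpy comes next, as a 16.7 kcal/mol barrier above the separated molecules, in enthalpy at ωB97M-V/def2-TZVP//B3LYP-D3(BJ)/def2-SVP in the gas phase.

The free energy of activation is the free energy of the saddle point minus that of the separated molecules at the chosen standard state. Here we find a 29.2 kcal/mol barrier above the separated molecules, in free energy (harmonic, 1 atm) at ωB97M-V/def2-TZVP//B3LYP-D3(BJ)/def2-SVP in the gas phase. The treatment of the low modes brings in a 30.2 kcal/mol barrier above the separated molecules, in free energy (low modes after Grimme, 1 atm) at ωB97M-V/def2-TZVP//B3LYP-D3(BJ)/def2-SVP in the gas phase. The standard state is the remaining change, with a 27.3 kcal/mol barrier above the separated molecules, in free energy (harmonic, 1 M) at ωB97M-V/def2-TZVP//B3LYP-D3(BJ)/def2-SVP in the gas phase and, for the other treatment of the low modes, a 28.3 kcal/mol barrier above the separated molecules, in free energy (low modes after Grimme, 1 M) at ωB97M-V/def2-TZVP//B3LYP-D3(BJ)/def2-SVP in the gas phase.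

Now we hold the structures still and change the method. Keeping the structures of the saddle point and of the minima on both sides as B3LYP-D3(BJ)/def2-SVP gave them, the barrier in electronic energy above the separated molecules in the gas phase is 8.7 kcal/mol at B3LYP-D3(BJ)/def2-SVP, 13.9 kcal/mol at M06-2X/6-311+G(d,p), 6.4 kcal/mol at PBE0-D3(BJ)/def2-SVP, 16.2 kcal/mol at ωB97X-D/def2-TZVP and 15.8 kcal/mol at ωB97M-V/def2-TZVP. Taking each against the level of the geometries, in electronic energy in the gas phase, the change from B3LYP-D3(BJ)/def2-SVP to M06-2X/6-311+G(d,p)//B3LYP-D3(BJ)/def2-SVP raises the barrier, counted from the separated molecules, by 5.2 kcal/mol. On the same reckoning, in electronic energy in the gas phase, the change from B3LYP-D3(BJ)/def2-SVP to PBE0-D3(BJ)/def2-SVP//B3LYP-D3(BJ)/def2-SVP lowers the barrier, counted from the separated molecules, by 2.3 kcal/mol. And in electronic energy in the gas phase, the change from B3LYP-D3(BJ)/def2-SVP to ωB97X-D/def2-TZVP//B3LYP-D3(BJ)/def2-SVP raises the barrier, counted from the separated molecules, by 7.5 kcal/mol.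

Continuum solvent comes last on our list. Here the barrier, counted from the separated molecules, moves by 0.8 kcal/mol on the way from the gas phase into a conductor-like polarizable continuum model of acetonitrile, at B3LYP-D3(BJ)/def2-SVP, in electronic energy: the two values count as about the same. Then the barrier, counted from the separated molecules, moves by 0.4 kcal/mol on the way from the gas phase into a conductor-like polarizable continuum model of toluene, at B3LYP-D3(BJ)/def2-SVP, in electronic energy: the two values count as about the same. Finally, the barrier, counted from the separated molecules, moves by 1.0 kcal/mol on the way from the gas phase into the SMD (solvation model based on density) continuum model of toluene, at B3LYP-D3(BJ)/def2-SVP, in electronic energy: the two values count as about the same.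

Where does the step lead?

The step has a reaction energy of -34.7 kcal/mol between the minima at the two ends of the path, in electronic energy at B3LYP-D3(BJ)/def2-SVP in the gas phase.

It also has a reaction energy of -35.4 kcal/mol between the minima at the two ends of the path, in electronic energy at ωB97M-V/def2-TZVP//B3LYP-D3(BJ)/def2-SVP in the gas phase.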